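Start with the bonds, and read them off this reaction: `[CH:6]#[C:2]CN[C@@H]1c2ccc(cc2CC1)OCCCN1CCCCC1.c1cc(ccc1OC)[N:9]=[N+:4]=[N-:5]>>C1C[C@H](NC[c:2]2[n:5][n:4][n:9]([cH:6]2)-c2ccc(cc2)OC)c2ccc(OCCCN3CCCCC3)cc21`. Read left to right, the step is a cycloaddition of an azide to a terminal alkyne that gives the 1,4-triazole. What has to be made? C6-N9 forms, joining the terminal alkyne carbon to the azide nitrogen that carries the aryl ring, and C2-N5 forms, joining the inner alkyne carbon to the terminal azide nitrogen. What has to break? You find no drawn bond lost outright: C6-C2, N9-N4 and N4-N5 remain bonds in the product, inside the new ring.

Now look at the neighbours. C6 carries only a hydrogen. C2 carries a methylene group bonded to the amine nitrogen of the fused ring system. N9 carries the methoxyphenyl ring. N5 carries no substituent, and N4 stands between N5 and N9. That leaves you some open questions. Do the new bonds stand alike at the saddle point? How much bond order remains in the old ones? Which partner gives up charge? OrbMol v2 (a neural network potential) supplied coordinates and energies. The potential stands in for ωB97M-V with def2-TZVPD. A small network taught on related steps at the potential's target DFT level corrected geometries and energies alike.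

Take the lengths. C6-N9 at the saddle, 2.14 Å, and C2-N5, 2.14 Å, are about the same. For comparison, the computation yields C6-N9 at 1.36 Å at the product end and C2-N5 measuring 1.36 Å in the path's last minimum. For the bond orders and charges to come, GFN2-xTB supplied charges and Wiberg bond orders. Bond orders put a figure on the new contacts: the optimised structure shows C6-N9 with a bond order of 0.24 at the saddle and C2-N5 with a bond order of 0.27. And the old bonds? Between the alkyne carbons you find C6-C2 with a bond order of 2.58. The azide chain shows N9-N4 with a bond order of 1.44 and N4-N5 with a bond order of 2.07. And the charge? The substrate has given up electron density at the saddle point, and the anisyl azide has taken up electron density at the saddle point.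

Now to the energy: barriers are counted from the partners' complex, as gas-phase electronic energy. How high is the climb? The calculation gives a barrier of 27.7 kcal/mol. Where does the step finish? Here you have an energy change of -64.0 kcal/mol from one end of the path to the other. The barrier starts from a single conformer and arrangement of the partners, and a lower one may exist.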